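`CC[B:8](CC)[C@H:4]1[CH:6]=[CH:2][CH:7]=[C:9]1C#N`

I need B8-C6 made and B8-C4 broken in `CC[B:8](CC)[C@H:4]1[CH:6]=[CH:2][CH:7]=[C:9]1C#N>>CC[B:8](CC)[C@@H:6]1[CH:4]=[C:9](C#N)[CH:7]=[CH:2]1`. The ring has five carbons: C4, C6, C2, C7 and C9. On the left, C4 carries the boron with its two ethyl groups and one hydrogen, and C9 carries the cyano group. On the right, the boron stands on C6, the neighbour of C4, and the cyano group is still on C9. Now I read the ring bonds. C4-C9 rises to a double bond. C2-C7 rises to a double bond. C6-C2 drops to a single bond. C7-C9 drops to a single bond. The step drawn here, read from left to right, is a [1,5]-sigmatropic shift of a boryl group around a cyclopentadiene ring.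

I have one set of structures to work on: the saddle point and the minima on both sides, optimised at B3LYP-D3(BJ)/def2-SVP in the gas phase. Every other level is a single point on those structures. Two things are open. What does each other level do to the barrier? How high is the barrier at each one? Unless something else is named, an energy here is an electronic energy at B3LYP-D3(BJ)/def2-SVP in the gas phase and a barrier is counted from the reactant at its lowest located minimum.

I take the shifts now, one after another. Going from B3LYP-D3(BJ)/def2-SVP to B3LYP/6-31G(d)//B3LYP-D3(BJ)/def2-SVP, in electronic energy in the gas phase, moves the barrier, counted from the reactant at its lowest located minimum, by 0.5 kcal/mol: the two values count as about the same. I move on to the next. Going from B3LYP-D3(BJ)/def2-SVP to M06-2X/6-31G(d)//B3LYP-D3(BJ)/def2-SVP, in electronic energy in the gas phase, lowers the barrier, counted from the reactant at its lowest located minimum, by 2.5 kcal/mol. I keep going. Going from B3LYP-D3(BJ)/def2-SVP to M06-2X/6-311+G(d,p)//B3LYP-D3(BJ)/def2-SVP, in electronic energy in the gas phase, lowers the barrier, counted from the reactant at its lowest located minimum, by 1.5 kcal/mol. One shift remains. Going from B3LYP-D3(BJ)/def2-SVP to PBE0-D3(BJ)/def2-TZVP//B3LYP-D3(BJ)/def2-SVP, in electronic energy in the gas phase, lowers the barrier, counted from the reactant at its lowest located minimum, by 2.2 kcal/mol.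

Now I want the heights themselves, in the same order. I open the list with a barrier of 6.9 kcal/mol at B3LYP-D3(BJ)/def2-SVP in the gas phase, in electronic energy, above the reactant at its lowest located minimum. Beside it I set a barrier of 7.4 kcal/mol at B3LYP/6-31G(d)//B3LYP-D3(BJ)/def2-SVP in the gas phase, in electronic energy, above the reactant at its lowest located minimum. The calculation then gives a barrier of 4.4 kcal/mol at M06-2X/6-31G(d)//B3LYP-D3(BJ)/def2-SVP in the gas phase, in electronic energy, above the reactant at its lowest located minimum. The next entry is a barrier of 5.4 kcal/mol at M06-2X/6-311+G(d,p)//B3LYP-D3(BJ)/def2-SVP in the gas phase, in electronic energy, above the reactant at its lowest located minimum. I close this list with a barrier of 4.7 kcal/mol at PBE0-D3(BJ)/def2-TZVP//B3LYP-D3(BJ)/def2-SVP in the gas phase, in electronic energy, above the reactant at its lowest located minimum.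

One question is left. What separates the two ends of the step, the boron on C4 and the boron on C6? I keep the same order. I start with a 2.6 kcal/mol reaction energy at B3LYP-D3(BJ)/def2-SVP in the gas phase, in electronic energy, between the reactant and the product, each at its lowest located minimum. Beside it stands a 2.1 kcal/mol reaction energy at B3LYP/6-31G(d)//B3LYP-D3(BJ)/def2-SVP in the gas phase, in electronic energy, between the reactant and the product, each at its lowest located minimum. The computed entry after that is a 1.7 kcal/mol reaction energy at M06-2X/6-31G(d)//B3LYP-D3(BJ)/def2-SVP in the gas phase, in electronic energy, between the reactant and the product, each at its lowest located minimum. Then I note a 1.8 kcal/mol reaction energy at M06-2X/6-311+G(d,p)//B3LYP-D3(BJ)/def2-SVP in the gas phase, in electronic energy, between the reactant and the product, each at its lowest located minimum. The list ends with a 2.2 kcal/mol reaction energy at PBE0-D3(BJ)/def2-TZVP//B3LYP-D3(BJ)/def2-SVP in the gas phase, in electronic energy, between the reactant and the product, each at its lowest located minimum.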